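`Cl/[CH:3]=[CH:8]/[O:2][CH2:5][CH:1]=[CH2:9]`

The question is what happens to the barrier of this rearrangement when the chloro group on C3 is exchanged for a methylthio group. The two reactants, drawn with labels, are `Cl/[CH:3]=[CH:8]/[O:2][CH2:5][CH:1]=[CH2:9]` and `CS/[CH:3]=[CH:8]/[O:2][CH2:5][CH:1]=[CH2:9]`. Each is an allyl vinyl ether. C3 is doubly bonded to C8, C8 bears O2, and O2 is bonded to C5. C5 is joined to C1, which carries the terminal carbon C9 by a double bond. Chlorine or the methylthio group sits on C3. In the step C3-C9 forms and O2-C5 breaks. C8-O2 and C5-C1 each rise to a double bond, while C3-C8 and C1-C9 each drop to a single bond. The varied group therefore sits directly on an atom that gains a bond. In both members the reacting atoms form a ring of six atoms in a chair.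

From these structures one would expect the comparison to come down to electronics at C3. The forecaster reasoned that C3 would carry partial negative charge and some radical-like character at the transition state. It expected a group on C3 to lower the barrier if it could spread that charge over a large, soft atom. The forecaster judged that sulfur would do this well because of its size and polarizability. It thought chlorine would help less with its tight lone pairs. It reasoned that the methylthio group would conjugate with the double bond in the reactant and that this would eat into the advantage. The forecaster concluded that the methylthio member would have the lower barrier by a margin that it estimated.

Unless something else is named, an energy here is an electronic energy at ωB97M-V/def2-TZVP on geometries from B3LYP-D3(BJ)/def2-SVP in the gas phase, and a barrier is counted from the reactant at its lowest located minimum. On the direction of the effect, the blind forecast that the methylthio member would have the lower barrier does not hold: the barrier in electronic energy above the reactant at its lowest located minimum at ωB97M-V/def2-TZVP//B3LYP-D3(BJ)/def2-SVP in the gas phase for the methylthio member, 32.9 kcal/mol, is higher than that for the chloro member, 30.5 kcal/mol. The blind forecast of 1.5 kcal/mol for the gap by which the methylthio member would lie below the other, both barriers taken in electronic energy above the reactant at its lowest located minimum at ωB97M-V/def2-TZVP//B3LYP-D3(BJ)/def2-SVP in the gas phase, came out 3.9 kcal/mol too large. Put as one figure for the pair, the barrier in electronic energy above the reactant at its lowest located minimum at ωB97M-V/def2-TZVP//B3LYP-D3(BJ)/def2-SVP in the gas phase of the chloro member lies 2.4 kcal/mol below that of the methylthio member.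

The two transition states come next. By bond order is meant the Wiberg bond order in the IAO basis, by charge the IAO charge, at B3LYP-D3(BJ)/def2-SVP. The varied group sits on C3, and the bond to ask about now is the one that C3 is making. C3-C9 at the transition state of the chloro member, 2.35 Å, is shorter than that bond at the transition state of the methylthio member, 2.39 Å. At the opposite side of the ring stands the bond that breaks. O2-C5 at the transition state of the methylthio member, 1.98 Å, is longer than that bond at the transition state of the chloro member, 1.93 Å. Each member can then be read for its own pair of bonds. At the transition state of the chloro member, O2-C5 is further along than C3-C9, and at the transition state of the methylthio member, O2-C5 is further along than C3-C9. As for the place of the saddle point along the path, the transition state is central in both members.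

The atom that carries the varied group comes next, and its charge can be compared directly. The charge on C3 at the transition state of the methylthio member, -0.29 e, is more negative than that at the transition state of the chloro member, -0.19 e. Among the other reacting atoms, the two members are about the same in the charge on O2, the charge on C5 and the charge on C9, all at the transition state.

Each member ends as an aldehyde with the group still on C3, `C=CC[C@H](Cl)C=O` and `C=CC[C@H](C=O)SC`. For the energy of the whole step, the reaction energy in electronic energy between the separate, relaxed molecules of the two sides at ωB97M-V/def2-TZVP//B3LYP-D3(BJ)/def2-SVP in the gas phase for the methylthio member, -18.4 kcal/mol, and that for the chloro member, -18.8 kcal/mol, are about the same. One comparison of the two barriers remains. The barrier in electronic energy above the reactant at its lowest located minimum at B3LYP-D3(BJ)/def2-SVP in the gas phase for the methylthio member, 26.5 kcal/mol, is higher than that for the chloro member, 25.4 kcal/mol.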